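The groups at the reacting atoms can be read straight from the drawing: `CC(=O)c1ccc([N:7]2[CH2:9][CH2:2][C:6]2=O)cc1>>CC(=O)c1ccc([N:7]=[C:6]=O)cc1.[CH2:9]=[CH2:2]`. As drawn, from left to right, this step is a [2+2] cycloreversion of a beta-lactam to an alkene and an isocyanate.

The reactant `CC(=O)c1ccc([N:7]2[CH2:9][CH2:2][C:6]2=O)cc1` has a four-membered lactam ring attached through its nitrogen to a benzene ring, and an acetyl group stands para to that nitrogen. N7 is the lactam nitrogen, with three carbon neighbours: the aryl carbon, C6 and C9. C6 is the lactam carbonyl carbon, bonded to its oxygen, to N7 and to C2. C2 and C9 are methylene groups, each with two hydrogens, and they are bonded to each other. The right side has two molecules. One is the aryl isocyanate `CC(=O)c1ccc([N:7]=[C:6]=O)cc1`, in which a nitrogen, a carbon and an oxygen form a linear-drawn chain on the benzene ring. The other is ethene `[CH2:9]=[CH2:2]`, built from the two methylene carbons. C2-C6 breaks, and C9-N7 breaks. C2-C9 rises to a double bond. N7-C6 rises to a double bond. C6 ends with two double bonds, one to N7 and one to its oxygen. N7 ends with two neighbours, the aryl carbon and C6.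

A reaction energy is the difference between the separate, relaxed molecules of the two sides; both levels are run on one set of geometries, from B3LYP-D3(BJ)/def2-SVP; electronic energies in the gas phase are used throughout. This step's reaction energy is 19.7 kcal/mol at M06-2X/def2-TZVP and 21.3 kcal/mol at ωB97M-V/def2-TZVP: the reaction energy shifts by +1.6 kcal/mol. Among the 46 steps counted for this class, the median shift is +2.5 kcal/mol, with eight of ten between +1.6 kcal/mol and +3.2 kcal/mol; among those counted, this step lies at the lower end of that span. On a further step of the class, its reaction energy at M06-2X/def2-TZVP plus 2.5 kcal/mol stands for the one at ωB97M-V/def2-TZVP, allowing 0.9 kcal/mol, as far as that span reaches from the median; that margin is on the change of level alone. Worked on this step, 19.7 kcal/mol plus 2.5 kcal/mol makes 22.2 kcal/mol; the calculation at ωB97M-V/def2-TZVP has 21.3 kcal/mol, 0.9 kcal/mol away, inside the margin.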